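In `COC/[CH:9]=[CH:6]/[CH:1]=[CH2:7].N#C/[CH:2]=[CH:3]/Cl>>COC[C@H:9]1[CH:6]=[CH:1][CH2:7][C@@H:2](C#N)[C@@H:3]1Cl`, the bonds to be made are C7-C2 and C9-C3.

As drawn, from left to right, this step is a Diels-Alder reaction.

What are the two molecules on the left? The one that holds C9, C6, C1 and C7 is an open-chain conjugated diene, with double bonds C6-C9 and C7-C1 joined through the single bond C1-C6. The other is an alkene whose double bond is C2-C3.

What sits at the reacting atoms? C7 is a methylene end with two hydrogens. C9 has one hydrogen and a methoxymethyl group. C2 has one hydrogen and a cyano group, and C3 has one hydrogen and a chlorine atom; as drawn, the cyano group and the chlorine are trans across C2-C3.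

What becomes of the double bonds? C7-C1, C6-C9 and C2-C3 each drop to a single bond. C1-C6 rises to a double bond.

What stands on the right? One molecule, a cyclohexene, whose six-membered ring holds C9, C6, C1, C7, C2 and C3. C9, C2 and C3 are stereocentres, each drawn with a defined configuration, and C7 is now a ring methylene.

One set of geometries, optimised at B3LYP-D3(BJ)/def2-SVP, serves both levels; the comparison is of electronic energies in the gas phase; by reaction energy is meant the difference between the separate, relaxed molecules of the two sides.

For this step the calculation gives a reaction energy of -47.4 kcal/mol at B3LYP-D3(BJ)/def2-SVP and of -39.4 kcal/mol at B3LYP-D3(BJ)/def2-TZVP: the reaction energy shifts by +8.0 kcal/mol.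

Within the class, over 4,069 counted steps, the shift has its median at +7.6 kcal/mol; +5.0 kcal/mol to +8.9 kcal/mol holds eight of ten; among those counted, this step lies inside that span.

As to a further step of the class, the estimate of the reaction energy at B3LYP-D3(BJ)/def2-TZVP is the value at B3LYP-D3(BJ)/def2-SVP plus 7.6 kcal/mol, allowing 2.6 kcal/mol (how far the span above reaches from its median); what the margin covers is the shift's spread among the counted steps, not the error of either level.

Applied to this step, the rule turns -47.4 kcal/mol into -39.8 kcal/mol (plus 7.6 kcal/mol); the value computed at B3LYP-D3(BJ)/def2-TZVP is -39.4 kcal/mol; the difference, 0.4 kcal/mol, is inside the margin. With the geometries unchanged, a better level, ωB97M-V/def2-TZVP, gives this step a reaction energy of -49.2 kcal/mol.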